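Start with what hangs on the reacting atoms. The nitrile oxide `C=C[C:9]#[N+:2][O-:8]` has a vinyl group on C9. C9 is triple-bonded to N2, N2 carries the formal plus charge, and O8, bonded to N2, carries the formal minus charge. Its partner is the alkene `CO/[CH:5]=[CH:7]/[N+](=O)[O-]`, which has one hydrogen and one group on each carbon of its double bond. C5 carries a methoxy group, attached through the methoxy oxygen. C7 carries a nitro group, attached through the nitro nitrogen. The methoxy and nitro groups stand on opposite sides of the C5-C7 double bond.

The whole change is drawn as `C=C[C:9]#[N+:2][O-:8].CO/[CH:5]=[CH:7]/[N+](=O)[O-]>>C=C[C:9]1=[N:2][O:8][C@@H:5](OC)[C@@H:7]1[N+](=O)[O-]`. The two molecules join at both ends of each reacting unit. C9 forms a new bond to C7, and O8 forms a new bond to C5. In the same step, the C9-N2 triple bond drops to a double bond and C5-C7 drops to a single bond. At the transition state, C9, N2, O8, C5 and C7 form a ring of five atoms.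

The product is the isoxazoline `C=C[C:9]1=[N:2][O:8][C@@H:5](OC)[C@@H:7]1[N+](=O)[O-]`. Its ring runs from C9 to N2, on to O8, then C5, then C7 and back to C9, and the one double bond in that ring lies between C9 and N2. The vinyl group is still on C9, outside the ring, with its own double bond as it was in the nitrile oxide. The methoxy group is still on C5, which now holds the ring oxygen O8 as well. The nitro group is still on C7, the ring carbon between C5 and C9. Each of C5 and C7 keeps one hydrogen, and both are drawn as stereocentres.

This reaction's class has a card, which rests on 40 reactions of our own computing; each is, as drawn, a 1,3-dipolar cycloaddition of a nitrile oxide to an alkene, and has a path that joins its two ends; all of them pair a nitrile oxide with an (E)-1,2-disubstituted alkene, come from parent structures in which the group on the nitrile oxide's carbon and the (E) group on the beta carbon of the nitroalkene are varied, and have 10 to 12 non-hydrogen atoms in all. The level is ωB97M-V/def2-TZVP//B3LYP-D3(BJ)/def2-SVP in the gas phase, the energies are electronic, and a barrier counts from the separated molecules. From 8.7 kcal/mol to 15.9 kcal/mol run the middle eight tenths of the card's barriers; the median of all is 12.3 kcal/mol. The card's test on itself: each member is left out in turn and given the median of the others; the mean absolute error is 3.2 kcal/mol, and 22% of the estimates lie within two kcal/mol. The card's estimate for this reaction, made without it, comes to 12.8 kcal/mol. The calculation gives a barrier of 11.7 kcal/mol. Against the card's middle eight tenths this barrier lies inside the span. The estimate is 1.1 kcal/mol too high; this miss is smaller than the card's mean error, 3.2 kcal/mol. At the saddle point, C9-C7 measures 2.09 Å to 2.25 Å in eight of ten of the card's reactions, 2.19 Å by the card's estimate and 2.19 Å in the calculation; O8-C5 measures 2.24 Å to 2.38 Å in eight of ten of the card's reactions, 2.31 Å by the card's estimate and 2.29 Å in the calculation. By how far its bonds have changed, this is an early transition state.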